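How does this cyclobutenone come apart, and how should I read the barrier of that step?

Start with the groups as they are drawn on the reactant, `COC[C:9]1=[CH:3][C:7](=O)[C@@H:1]1C#N`. C9 carries the methoxymethyl group, whose oxygen stands one methylene carbon away from the ring. C1, the ring neighbour of C9, carries the cyano group and one hydrogen, and it is the one stereocentre of the molecule. C3 carries one hydrogen. C7 is the ketone carbon, with its oxygen doubly bonded to it. The ring is four-membered and is made of C1, C9, C3 and C7, with the ketone carbon joined to C1 on one side and to C3 on the other.

The whole step as drawn is `COC[C:9]1=[CH:3][C:7](=O)[C@@H:1]1C#N>>COC/[C:9]([CH:3]=[C:7]=O)=[CH:1]/C#N`.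

As drawn, from left to right, this step is an electrocyclic ring opening of a cyclobutenone to a vinylketene.

Each bond of the ring takes part in the change. C7-C1, the bond between the ketone carbon and the carbon bearing the cyano group, breaks. It is the one bond on the list that is lost outright, and nothing new forms between atoms that were apart in the reactant. C3-C9, the double bond of the ring, drops to a single bond. C7-C3 rises to a double bond, and C9-C1 rises to a double bond as well.

The product, `COC/[C:9]([CH:3]=[C:7]=O)=[CH:1]/C#N`, is an open chain with two new double bonds. C7 now bears C3 and its oxygen in a ketene unit, and C1 bears its hydrogen and the cyano group at the end of a new alkene, drawn with the cyano group trans to the methoxymethyl group on C9. The stereocentre at C1 is gone.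

B3LYP-D3(BJ)/def2-SVP, gas phase, for energies, geometries and harmonic frequencies alike; in this class one molecule passes through the saddle point, and both barriers count from the minimum at the reactant end of the path. Added here is the change in zero-point energy, the energy that a molecule's vibrations keep even at absolute zero. 20.5 kcal/mol in electronic energy, 19.0 kcal/mol with zero-point energy: a correction of -1.5 kcal/mol. In the 96 reactions counted for this class the median correction is -1.6 kcal/mol, four in five from -1.8 kcal/mol to -1.4 kcal/mol. For a further reaction of the class: its electronic barrier less 1.6 kcal/mol, margin 0.2 kcal/mol: enough in at least four of five counted reactions. 20.5 kcal/mol less 1.6 kcal/mol leaves 18.9 kcal/mol; computed: 19.0 kcal/mol; the gap, 0.1 kcal/mol, lies inside the margin.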